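Here are the bonds to settle today, atom by labelled atom, in `CC(=O)[N-:5][N+:7](C)=[CH2:3].C/[CH:8]=[CH:2]/C=O>>CC(=O)[N:5]1[N:7](C)[CH2:3][C@H:8](C)[C@H:2]1C=O`: C3-C8 forms and N5-C2 forms, while C3-N7 drops to a single bond and C8-C2 drops to a single bond. Does anything come apart entirely? No: you lose two double bonds as double bonds, and each pair of atoms stays joined.

As drawn, from left to right, this step is a 1,3-dipolar cycloaddition of an azomethine imine to an alkene.

So what does each partner bring? Start with the azomethine imine `[CH2:3]=[N+:7](C)[N-:5]C(C)=O`. Its reacting part is a chain of three atoms, N5, N7 and C3, with N7 in the middle. Look at the ends of that chain. N5 carries the formal negative charge and bears an acetyl group. C3 is a methylene end, with two hydrogens and no other substituent, and it is double-bonded to N7. The middle atom N7 carries the formal positive charge and bears a methyl group.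

And the alkene `C/[CH:8]=[CH:2]/C=O`? Its double bond joins C8 to C2. C8 bears a methyl group and C2 bears a formyl group, so C2 stands right next to a carbonyl carbon. As drawn, the methyl and formyl groups stand trans across the double bond.

Now pair up the ends, and keep your eye on the substituents. The methylene end C3 meets C8, the carbon with the methyl group. The acetyl-bearing N5 meets C2, the carbon with the formyl group.

What do you get? Walk round the product `CC(=O)[N:5]1[C@H:2](C=O)[C@@H:8](C)[CH2:3][N:7]1C`: from N5 to N7, on to C3, to C8, to C2 and back to N5. That is a five-membered ring with two neighbouring nitrogens. Both nitrogens are neutral in the product as drawn, so the formal charges of the starting dipole are gone. Every group has stayed where it was: the acetyl group on N5, the methyl group on N7, the methyl group on C8, the formyl group on C2. C3 is now a ring methylene between N7 and C8. Neither carbonyl group changes in the drawn structures. C8 and C2 each carry four different groups, and the product is drawn with both as defined stereocentres.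

The transition state of this step has the endo shape, with the formyl group's C=O turned s-cis to the reacting C8-C2 double bond.

Energies are electronic, at B3LYP-D3(BJ)/def2-SVP in the gas phase, counted from the complex of the two partners; how far a bond has come means the share made of its change in Wiberg bond order between the path's two ends. This step's barrier is 10.8 kcal/mol and its reaction energy -25.4 kcal/mol. At the saddle point C3-C8 measures 2.02 Å (bond order 0.48) and N5-C2 measures 2.53 Å (bond order 0.15). On the mean the two forming bonds have come 32% of their way at the saddle point; the 120 steps of its class computed alike show a median of 31%, eight of ten between 27% and 34%: this step lies inside that span. Halved at the median of their reaction energies, -37.5 kcal/mol, these steps show a median of 31% at the saddle points of the more downhill half and of 32% in the other half: in this class the two halves do not part clearly; this step is of the less downhill half. Over 87 classes computed alike the classes' saddle points lie at a median of 27% in the most downhill third of the classes, by their median reaction energies (-107.9 kcal/mol to -31.5 kcal/mol), of 39% in the middle third and of 51% in the third at the uphill end (-9.5 kcal/mol to +39.7 kcal/mol); this step's class, at -37.5 kcal/mol, stands in the first third; for related steps textbooks know this direction, the more downhill the earlier the saddle point, as the Hammond postulate.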